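Take the groups first: in `C[Si:9](C)(C)[N:8](C1CC1)[CH:4]=[O:3]>>C[Si:9](C)(C)[O:3]/[CH:4]=[N:8]/C1CC1` the nitrogen N8 carries three substituents, a trimethylsilyl group through Si9, a cyclopropyl group, and the formyl carbon C4. The step drawn here, read from left to right, is a 1,3-shift of a silyl group from nitrogen to oxygen.

What do you have on the left? A formamide whose nitrogen bears no hydrogen. C4 holds one hydrogen, a double bond to O3 and a single bond to N8. Si9 holds three methyl groups and has N8 as its fourth neighbour. The cyclopropyl group is a ring of three carbons, attached through one of them.

Which atoms should you watch? Trace the chain that runs from silicon to oxygen: Si9 is bonded to N8, N8 to C4, and C4 to O3. The two ends of that chain, Si9 and O3, share no bond in the reactant. O3 has C4 as its one neighbour.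

And what stays untouched? The three methyl groups on Si9, the cyclopropyl group on N8 and the hydrogen on C4 all keep their bonds.

Now turn to the product, `C[Si:9](C)(C)[O:3]/[CH:4]=[N:8]/C1CC1`. How many bonds change? Four. Si9-O3 forms as a new bond, and Si9-N8 breaks. N8-C4 rises to a double bond, and C4-O3 drops to a single bond. O3 now bears the silyl group, and N8 bears C4 and the cyclopropyl group, with no silicon on it.

Gas phase, electronic energies, barriers from the reactant at its lowest located minimum; the geometries come from B3LYP-D3(BJ)/def2-SVP. At M06-2X/def2-TZVP this step's barrier is 20.9 kcal/mol, at ωB97M-V/def2-TZVP 19.3 kcal/mol: a move by -1.6 kcal/mol. In its class, 105 steps computed alike, the same change comes to -1.3 kcal/mol in the median and to between -1.7 kcal/mol and -0.7 kcal/mol in eight of ten: this step lies inside that span. For a next step of this class computed alike: add the class's median to the barrier at M06-2X/def2-TZVP and allow for 0.6 kcal/mol: in eight of ten or more of these steps the sum lay that near the barrier at ωB97M-V/def2-TZVP. For this step the sum is 19.6 kcal/mol and the barrier at ωB97M-V/def2-TZVP 19.3 kcal/mol: 0.3 kcal/mol apart, within the allowance; taken as it is, the barrier at M06-2X/def2-TZVP misses that at ωB97M-V/def2-TZVP by 1.6 kcal/mol; this step is itself among the 105 steps counted.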